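Question: which bonds change, and between which named atoms, in `C[CH2:9][OH:5].C[C:3](c1ncco1)=[O:1]>>C[CH:9]=[O:5].C[C@H:3](c1ncco1)[OH:1]`?

Answer: in ethanol, C9 carries a methyl group, O5, H9 and a further hydrogen, and O5 carries H5. In the ketone, C3 carries a methyl group, a double bond to O1 and an oxazole ring, joined through the ring carbon that lies between the ring oxygen and the ring nitrogen. As drawn, from left to right, this step is an uncatalysed transfer of two hydrogens from an alcohol to a carbonyl group.

H9 leaves C9 and passes to C3: H9-C9 breaks and H9-C3 forms. H5 leaves O5 and passes to O1: O5-H5 breaks and H5-O1 forms. C9-O5 rises to a double bond, and C9, with its methyl group and its further hydrogen, becomes the carbonyl carbon of acetaldehyde. C3-O1 drops to a single bond, and O1 becomes the hydroxyl oxygen of the product alcohol. C3 then bears four different groups, namely the methyl group, the oxazole ring, the former H9 and O1, and the product is drawn with one defined configuration at C3.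

The zero of every barrier is the separated molecules; barriers are told in electronic energy, at B3LYP-D3(BJ)/def2-SVP; the geometries are those optimised in the gas phase, and a solvent model enters by single-point energies on them. This step's barrier stands at 22.5 kcal/mol in the gas phase and at 24.6 kcal/mol in a conductor-like polarizable continuum model of acetonitrile; the shift with the change of medium is +2.1 kcal/mol. With 249 steps of this class counted, the same change of medium shifts the barrier by +2.4 kcal/mol in the median, and by +1.7 kcal/mol to +3.0 kcal/mol in eight of ten; this step belongs to those counted and lies within that span. Should a further step of the class come up, add 2.4 kcal/mol to the value in the gas phase, and the result estimates that step's barrier in the conductor-like model of acetonitrile; the margin on that is 0.7 kcal/mol, the farthest that the span runs from its median; the margin speaks of the shift alone and leaves open whether the continuum model is right. Worked through for this step, 22.5 kcal/mol plus 2.4 kcal/mol equals 24.9 kcal/mol, beside 24.6 kcal/mol computed in the conductor-like model of acetonitrile; the two lie 0.3 kcal/mol apart, inside the margin; without the 2.4 kcal/mol of the rule the gap is 2.1 kcal/mol. This step's gas-phase barrier is better taken from ωB97M-V/def2-TZVP, which on the same geometries gives 30.5 kcal/mol.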